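Class, start with the ring of six atoms in which the bonds change, and read it off the drawing: `N#CC[C@H:9]1[CH:8]=[CH:1][CH2:6][O:5][S@@:4]1=O>>N#CC/[CH:9]=[CH:8]/[CH:1]=[CH2:6].O=[S:4]=[O:5]`. Walk round it with me. S4 carries an oxygen outside the ring and is bonded to C9 and to O5. O5 goes on to C6, C6 to C1, C1 is doubly bonded to C8, and C8 is joined to C9, which holds the arm ending in the cyano group. What must happen? Two bonds break, C9-S4 and C6-O5. C8-C1 drops to a single bond. C9-C8 and C1-C6 each rise to a double bond, and O5-S4 gains double-bond character.

As drawn, from left to right, this step is a retro-hetero-Diels-Alder loss of sulfur dioxide from a sultine to a diene. In the saddle point the same six atoms form a ring, and its shape is exo.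

Now the questions. How high is the barrier of this step? Does one saddle point carry one number, or several? What happens to that number when you keep the geometries and change only the level? And what does a continuum medium do to it?

You need a convention before any energy. What follows is electronic energy at ωB97M-V/def2-TZVP on geometries from B3LYP-D3(BJ)/def2-SVP in the gas phase wherever nothing else is named, with each barrier counted from the reactant at its lowest located minimum. For our ring, the calculation arrives at a barrier in electronic energy above the reactant at its lowest located minimum at ωB97M-V/def2-TZVP//B3LYP-D3(BJ)/def2-SVP in the gas phase that comes to 26.0 kcal/mol.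

So is that the barrier? It is one barrier. Hold the structures still and look at what stands beside it. The barrier in electronic energy above the reactant at its lowest located minimum in the gas phase, always with the saddle point and the minima on both sides as optimised at B3LYP-D3(BJ)/def2-SVP, comes to 20.4 kcal/mol at B3LYP-D3(BJ)/def2-SVP, 16.1 kcal/mol at B3LYP-D3(BJ)/def2-TZVP, 26.2 kcal/mol at PBE0-D3(BJ)/def2-SVP, 22.2 kcal/mol at PBE0-D3(BJ)/def2-TZVP and 26.0 kcal/mol at ωB97M-V/def2-TZVP. That makes five numbers for one saddle point.

Now measure them against the level that produced the geometry. What happens with the basis set alone changed? In electronic energy in the gas phase, the change from B3LYP-D3(BJ)/def2-SVP to B3LYP-D3(BJ)/def2-TZVP//B3LYP-D3(BJ)/def2-SVP lowers the barrier, counted from the reactant at its lowest located minimum, by 4.3 kcal/mol. And with the functional alone changed? In electronic energy in the gas phase, the change from B3LYP-D3(BJ)/def2-SVP to PBE0-D3(BJ)/def2-SVP//B3LYP-D3(BJ)/def2-SVP raises the barrier, counted from the reactant at its lowest located minimum, by 5.8 kcal/mol. And with both changed? In electronic energy in the gas phase, the change from B3LYP-D3(BJ)/def2-SVP to PBE0-D3(BJ)/def2-TZVP//B3LYP-D3(BJ)/def2-SVP raises the barrier, counted from the reactant at its lowest located minimum, by 1.8 kcal/mol.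

Last, the continuum media, back at the geometry's own level. Does the surrounding medium move the number? Take the first medium with its two models. Going from the gas phase to a conductor-like polarizable continuum model of acetonitrile at B3LYP-D3(BJ)/def2-SVP, in electronic energy, moves the barrier, counted from the reactant at its lowest located minimum, by 0.0 kcal/mol, which counts as about the same. With the second model, going from the gas phase to the SMD (solvation model based on density) continuum model of acetonitrile at B3LYP-D3(BJ)/def2-SVP, in electronic energy, moves the barrier, counted from the reactant at its lowest located minimum, by 0.1 kcal/mol, which counts as about the same. Turn to the other medium. Going from the gas phase to a conductor-like polarizable continuum model of toluene at B3LYP-D3(BJ)/def2-SVP, in electronic energy, moves the barrier, counted from the reactant at its lowest located minimum, by 0.0 kcal/mol, which counts as about the same. With its second model, going from the gas phase to the SMD (solvation model based on density) continuum model of toluene at B3LYP-D3(BJ)/def2-SVP, in electronic energy, moves the barrier, counted from the reactant at its lowest located minimum, by 0.1 kcal/mol, which counts as about the same.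

Where does the step lead? The path ends with a reaction energy of 3.3 kcal/mol in electronic energy between the minima at the two ends of the path at B3LYP-D3(BJ)/def2-SVP in the gas phase. The step also carries a reaction energy of 0.9 kcal/mol in electronic energy between the minima at the two ends of the path at ωB97M-V/def2-TZVP//B3LYP-D3(BJ)/def2-SVP in the gas phase.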